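The forecaster thought of the small ring on the left of the drawing before anything else. Let us put that drawing on the board: `CCC/C(C)=[C:2]1/[CH2:4][C:7](=O)[O:1]1>>CCCC(C)=[C:2]=[CH2:4].O=[C:7]=[O:1]`. As drawn, from left to right, this step is a loss of carbon dioxide from a 4-alkylidene beta-lactone to an allene.

We read the structures slowly. The ring has four atoms: O1, C2, C4 and C7. C2 carries the exocyclic double bond, C7 is the carbonyl carbon, and C4 is a methylene. As drawn, two bonds break, C4-C7 and O1-C2. C4-C2 rises to a double bond in the allene, and C7-O1 rises to a double bond in carbon dioxide.

The forecaster pictured a ring that opens at both of its breaking bonds at once. The forecaster judged that forming carbon dioxide would be a strong driving force. It reasoned that an allene would be a costly product next to an ordinary alkene. It thought that breaking two sigma bonds in a four-center arrangement would carry an orbital-symmetry penalty. That penalty should make the step slower than the energy gain alone would suggest. The forecaster inferred a figure for the barrier from that balance. The forecaster expected both breaking bonds to be stretched beyond bonded lengths and still short of broken at the transition state. The forecaster reasoned that the penalty would temper the energy gain and that the saddle would sit near the middle of the path.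

Now we turn to the calculation, and we fix our terms on the board: the level is B3LYP-D3(BJ)/def2-TZVP//B3LYP-D3(BJ)/def2-SVP in the gas phase and the energies are given in electronic energy with zero-point energy, unless something else is named; a barrier is counted from the reactant at its lowest located minimum. We begin with the overall balance, where the calculation gives a -7.4 kcal/mol reaction energy in electronic energy with zero-point energy between the separate, relaxed molecules of the two sides at B3LYP-D3(BJ)/def2-TZVP//B3LYP-D3(BJ)/def2-SVP in the gas phase. The climb itself comes out as a 38.4 kcal/mol barrier in electronic energy with zero-point energy above the reactant at its lowest located minimum at B3LYP-D3(BJ)/def2-TZVP//B3LYP-D3(BJ)/def2-SVP in the gas phase. The blind forecast of 33.0 kcal/mol for the barrier in electronic energy with zero-point energy above the reactant at its lowest located minimum at B3LYP-D3(BJ)/def2-TZVP//B3LYP-D3(BJ)/def2-SVP in the gas phase was 5.4 kcal/mol too low.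

The carbon-carbon bond of the ring is our opening question about geometry, and we find C4-C7 measuring 1.53 Å at the reactant end of the path and C4-C7 measuring 1.77 Å at the transition state. The forecast of 1.95 Å for C4-C7 was 0.18 Å too long. The carbon-oxygen bond of the ring comes up now, and here the optimised structures have O1-C2 measuring 1.42 Å at the reactant end of the path and O1-C2 measuring 2.19 Å at the transition state. The forecast of 2.05 Å for O1-C2 was 0.14 Å too short, which counts as a hit.

How far has each bond come at the top of the climb? Charges are IAO charges and bond orders are Wiberg bond orders in the IAO basis, at B3LYP-D3(BJ)/def2-SVP. The two breaking bonds carry a bond order of 0.57 for C4-C7 at the transition state and a bond order of 0.18 for O1-C2. The other two bonds on our board show a bond order of 1.29 for C4-C2 and a bond order of 1.48 for C7-O1. At the ring oxygen we write down O1 with a charge of -0.34 e at the reactant end of the path and O1 with a charge of -0.53 e at the transition state. At the carbonyl carbon we write down C7 with a charge of 0.53 e at the reactant end of the path and C7 with a charge of 0.59 e at the transition state. We put the progress of the two breaking bonds side by side. C4-C7 stands at 39% of its change in bond order, while O1-C2 stands at 81% of its change in bond order. Along the path O1-C2 changes before C4-C7. The forecaster's picture of both bonds opening at once does not hold for their timing within the step. On average the two breaking bonds stand at 60% of their change in bond order at the transition state. The blind forecast that the transition state would be central does not hold: this is a late transition state. On the same geometries the more reliable ωB97M-V/def2-TZVP puts this step's barrier 7.5 kcal/mol higher than B3LYP-D3(BJ)/def2-TZVP does. ωB97M-V/def2-TZVP also gives this step a reaction energy of -1.2 kcal/mol with zero-point energy.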